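`Fc1ccc([C:8]#[N+:1][O-:6])cc1.C1CC1[C:5]#[CH:7]>>Fc1ccc(-[c:8]2[n:1][o:6][cH:7][c:5]2C2CC2)cc1`

`Fc1ccc([C:8]#[N+:1][O-:6])cc1.C[C:5]#[CH:7]>>C[c:5]1[c:8](-c2ccc(F)cc2)[n:1][o:6][cH:7]1`

Each of the two reactions drawn here, read from left to right, is a 1,3-dipolar cycloaddition of a nitrile oxide to an alkyne.

Only one thing changes between the two drawings: the group on C5, a cyclopropyl ring in the cyclopropyl member and a methyl group in the methyl member. Both members use the same nitrile oxide: a para-fluorophenyl ring joined through one of its carbons to C8, with C8 triple-bonded to N1, a formal plus on N1, and N1 singly bonded to O6, which carries a formal minus. The partner is a terminal alkyne: C5 and C7 share the triple bond, and C7 carries the hydrogen. For the cyclopropyl member that is cyclopropylacetylene, with a three-membered carbon ring attached through one ring carbon to C5; for the methyl member it is propyne.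

Two bonds form in each reaction: C8-C5 and O6-C7. No bond is drawn as breaking. The triple bonds C8-N1 and C5-C7 end up as bonds inside a new ring. The varied group therefore sits directly on C5, an atom that gains a bond. The products are isoxazoles, five-membered rings running C8, N1, O6, C7, C5, with no formal charges left. In each product the fluorophenyl ring stays on C8, the hydrogen stays on C7, and C5, between C8 and C7, holds the cyclopropyl ring or the methyl group.

Both members' barriers are counted from the separated molecules; each structure is the one optimised at B3LYP-D3(BJ)/def2-SVP, whatever the level of its energy; the kind of energy and the medium stay the same throughout: electronic energy, in the gas phase; at 1.0 kcal/mol or less a gap counts as too close to call. The cyclopropyl member's barrier stands at 19.4 kcal/mol and the methyl member's at 19.6 kcal/mol at B3LYP/def2-SVP; the gap, 0.2 kcal/mol, is too close to call. At B3LYP-D3(BJ)/def2-SVP the barrier is 11.8 kcal/mol for the cyclopropyl member and 13.0 kcal/mol for the methyl member; between the two lies a gap of 1.2 kcal/mol, the cyclopropyl member being the lower. From B3LYP/def2-SVP to B3LYP-D3(BJ)/def2-SVP the cyclopropyl member's barrier moves by -7.6 kcal/mol and the methyl member's by -6.6 kcal/mol; the gap between the two, counted as the methyl member's barrier less the cyclopropyl member's, changes from +0.2 kcal/mol to +1.2 kcal/mol, by 1.0 kcal/mol. Taking the counted pairs of the class together, 101 pairs of 82 reactions, 6.1 kcal/mol is the median size of a barrier's move and 0.5 kcal/mol that of a gap's; eight of ten gaps move by 1.0 kcal/mol or less; of the 51 pairs whose gap is called at B3LYP/def2-SVP, the order at B3LYP-D3(BJ)/def2-SVP is the same in 40, the reverse in none and too close to call in 11; this pair is one of those counted. When a further pair of the class is taken up, carry the gap over from B3LYP/def2-SVP to B3LYP-D3(BJ)/def2-SVP unchanged and allow 1.0 kcal/mol, which covers eight cases of ten; the barriers themselves move at least twice as far: 6.1 kcal/mol in the median against 0.5 kcal/mol; these numbers are on the change of level alone, not on how true either level is. With 1.0 kcal/mol, the move of this pair's gap lies within the allowance of 1.0 kcal/mol; too close to call at B3LYP/def2-SVP, the pair's order is called at B3LYP-D3(BJ)/def2-SVP: the cyclopropyl member has the lower barrier.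

How often such an estimate holds was counted on some computed cases of the class; for further cases it may hold less often.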